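Bonds to make and break in `COC(=O)[C:4]1=[CH:3][C@H:2]2[C@H](C)[C@@H](C(F)(F)F)[C@@H:7]1[O:5][C:1]2=O>>COC(=O)[C:4]1=[CH:7][C@H](C(F)(F)F)[C@@H](C)[CH:2]=[CH:3]1.O=[C:1]=[O:5]`: C2-C1 and C7-O5 break, and no bond forms between atoms that were apart. The reactant is a lactone built on a cyclohexene ring. Walking that ring: C4 is doubly bonded to C3, C3 goes to C2, C2 goes to a carbon bearing a methyl group, that carbon goes to one bearing a trifluoromethyl group, and that one goes to C7, which closes back on C4. Note for later: C2 and C7 are joined by two routes inside the ring, through C3 and C4 on one side and through the two substituted carbons on the other. The lactone link is a third route, running from C2 through C1 to O5 and on to C7, with C1 carrying a second, doubly bonded oxygen. C4 bears the methyl ester group, and C2, C3 and C7 bear one hydrogen each. C1 leaves with its two oxygens as carbon dioxide, and O5-C1 rises to a double bond there. The six-membered carbon ring is now a conjugated diene: C2-C3 and C4-C7 each rise to a double bond, and C3-C4 drops to a single bond.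

We have computed 30 reactions of this reaction's class ourselves and counted them into a card (a summary in numbers, counted over reactions of one class); as drawn, each of them is a retro-Diels-Alder loss of carbon dioxide from the bicyclic adduct of a 2-pyrone and an alkene; these reactions all start from the adduct of 2-pyrone, methyl 2-pyrone-3-carboxylate or methyl 2-pyrone-5-carboxylate, and an alkene that bears two or three groups on its double bond. Measured from the minimum at the reactant end of the path, every barrier here is an electronic energy at ωB97M-V/def2-TZVP//B3LYP-D3(BJ)/def2-SVP in the gas phase. The barriers on the card centre on a median of 38.5 kcal/mol and, for eight of ten, stay between 37.2 kcal/mol and 40.1 kcal/mol. Estimating each member by the median of all the others gives a mean absolute error of 1.2 kcal/mol, and 93% of the members come out within two kcal/mol. The card's estimate for this reaction, made without it, comes to 38.4 kcal/mol. The barrier that the calculation finds for this reaction is 39.3 kcal/mol. The range of eight in ten of the card's barriers has this one inside it. The estimate stands 0.9 kcal/mol too low, which is smaller than the 1.2 kcal/mol that the card errs by on the mean. At the saddle point, C2-C1: between 1.77 Å and 1.85 Å in eight of ten of the card's reactions, 1.81 Å by the card's estimate, 1.82 Å in the calculation; C7-O5: between 2.11 Å and 2.23 Å in eight of ten of the card's reactions, 2.17 Å by the card's estimate, 2.14 Å in the calculation.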